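How far along its path does the saddle point of this step lie, and where does that put it among the steps of its class?

Begin at the reactant end of the path, before any bond has started to change. There the molecule is `COC(OC)[C:7]1=[CH:5][CH:2]=[CH:3]C[CH2:1]1`. The whole step as drawn is `COC(OC)[C:7]1=[CH:5][CH:2]=[CH:3]C[CH2:1]1>>COC(OC)[C:7]1=[CH:1]C[CH2:3][CH:2]=[CH:5]1`. As drawn, from left to right, this step is a [1,5]-sigmatropic hydrogen shift.

Read the reactant atom by atom. It is a six-membered carbon ring with two double bonds, and a single bond joins those two double bonds into a diene. Going round the ring by labels, we pass C7, C5, C2 and C3, then an unlabelled methylene carbon, then C1, which closes back onto C7. The double bonds are C7-C5 and C2-C3, and C5-C2 is the single bond between them. C1 is a methylene carbon: it carries H1 and one other hydrogen. C3 stands at one end of the diene and carries one hydrogen.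

Now the change itself. H1 leaves C1 and arrives on C3, so H1-C1 breaks and H1-C3 forms. That is one bond broken and one bond made. The other four changes run along the chain of carbons from C1 to C3. C1-C7 rises to a double bond, C7-C5 drops to a single bond, C5-C2 rises to a double bond, and C2-C3 drops to a single bond. The product is `COC(OC)[C:7]1=[CH:1]C[CH2:3][CH:2]=[CH:5]1`, again a six-membered carbon ring with a diene. Its diene now runs through C1, C7, C5 and C2, and C3 has become a methylene carbon carrying the former H1.

What do the reacting atoms bear? C7 bears the one substituent of the ring, a dimethoxymethyl group: a carbon with two methoxy groups and one hydrogen. C7 is bonded directly to C1, the carbon that gives up H1. In the reactant, C7 stands at one end of the diene; in the product, it stands inside the diene. C5 and C2 carry one hydrogen each. The unlabelled methylene carbon is bonded to both C1 and C3, and those two bonds are drawn single on both sides of the reaction.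

At B3LYP-D3(BJ)/def2-SVP in the gas phase: electronic energies, counted from the minimum at the reactant end of the path; a bond's progress is the share made of its change in Wiberg bond order between the path's two ends. The barrier comes to 42.6 kcal/mol, the reaction energy to -0.9 kcal/mol. At the saddle point H1-C3 measures 1.53 Å (bond order 0.43) and H1-C1 measures 1.52 Å (bond order 0.44). The 508 steps of its class, computed alike, have a median of 49% for how far the two forming and breaking bonds have come at the saddle point, and eight of ten lie between 47% and 51%; here it is 50% on the mean: this step lies at the upper edge of that span. Up to a reaction energy of -3.4 kcal/mol, their median, these steps make up the half with the lower reaction energies, with saddle points at a median of 49%; the other half at 50%: in this class the two halves do not part clearly; this step is of the half with the higher reaction energies. The 87 classes computed alike, cut in three by their median reaction energies: in the most downhill third (-107.9 kcal/mol to -31.5 kcal/mol) the classes' saddle points lie at a median of 27%, in the middle third at 39%, in the third at the uphill end (-9.5 kcal/mol to +39.7 kcal/mol) at 51%; this step's class, at -3.4 kcal/mol, is of the last third; for related steps textbooks know this direction, the more downhill the earlier the saddle point, as the Hammond postulate.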